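`C/[C:3](O)=[C:4](\N)[CH:6]=O`

One bond has to be made and one broken: C3-H6 forms and C6-H6 breaks. In the reactant `C/[C:3](O)=[C:4](\N)[CH:6]=O`, H6 is the hydrogen of the aldehyde group at C6. C6 is joined to C4, which bears the amino group, and C4 is doubly bonded to C3, which bears a methyl group and a hydroxyl group. The hydrogen thus moves from one end of the three-carbon chain C6, C4, C3 to the other. In the product `C[CH:3](O)[C:4](N)=[C:6]=O`, C3 has four single bonds, one of them to the former H6. C3-C4 drops to a single bond, and C4-C6 rises to a double bond, so that C6 stands between two double bonds, one to C4 and one to oxygen. At the saddle point the reacting atoms C3, C4, C6 and H6 form a ring of four atoms.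

The saddle point and the minima on both sides of it were optimised at B3LYP-D3(BJ)/def2-SVP; the other two levels are single points on those structures. As a convention, unless something else is named, an energy here is an electronic energy at B3LYP-D3(BJ)/def2-SVP in the gas phase, and a barrier is counted from the minimum at the reactant end of the path. How high is the barrier for carrying H6 across this ring? And by how much does the number differ when the level is exchanged?

The shifts come before the barriers, starting with the one level: in electronic energy in the gas phase, the change from B3LYP-D3(BJ)/def2-SVP to M06-2X/def2-TZVP//B3LYP-D3(BJ)/def2-SVP raises the barrier, counted from the minimum at the reactant end of the path, by 3.3 kcal/mol. For the other level, in electronic energy in the gas phase, the change from B3LYP-D3(BJ)/def2-SVP to ωB97M-V/def2-TZVP//B3LYP-D3(BJ)/def2-SVP raises the barrier, counted from the minimum at the reactant end of the path, by 1.2 kcal/mol.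

Now the barriers themselves, in the same order of levels. At the level of the optimisation the hydrogen shift has a 61.7 kcal/mol barrier in electronic energy above the minimum at the reactant end of the path at B3LYP-D3(BJ)/def2-SVP in the gas phase. The single points of the next level yield a 65.0 kcal/mol barrier in electronic energy above the minimum at the reactant end of the path at M06-2X/def2-TZVP//B3LYP-D3(BJ)/def2-SVP in the gas phase. With the third level the calculation finds a 62.9 kcal/mol barrier in electronic energy above the minimum at the reactant end of the path at ωB97M-V/def2-TZVP//B3LYP-D3(BJ)/def2-SVP in the gas phase.

What separates the two minima in energy? The optimised structures of reactant and product show a reaction energy of 18.3 kcal/mol in electronic energy between the minima at the two ends of the path at B3LYP-D3(BJ)/def2-SVP in the gas phase. Next comes a reaction energy of 14.1 kcal/mol in electronic energy between the minima at the two ends of the path at M06-2X/def2-TZVP//B3LYP-D3(BJ)/def2-SVP in the gas phase. The third value is a reaction energy of 14.0 kcal/mol in electronic energy between the minima at the two ends of the path at ωB97M-V/def2-TZVP//B3LYP-D3(BJ)/def2-SVP in the gas phase.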